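Let us start with what the forecaster had on the board and what it lacked. It had the cation `CC(C)(C)[C:7]([C:1](=[OH+])[CH:6]=[CH2:9])=[CH2:8]`, the product `CC(C)(C)[C:7]1=[C:1](O)[CH+:6][CH2:9][CH2:8]1`, the list of bonds that change, the level and the medium. It had no number from the calculation. So we stand where it stood for a moment and read the drawing.

C1 carries the protonated oxygen and has two carbon neighbours. C7 bears the tert-butyl group and a double bond to the methylene C8. C6 bears a double bond to the methylene C9. The product is a five-membered ring with a hydroxyl group on it. C9-C8 forms, C9-C6 and C7-C8 each drop to a single bond, as does the bond from C1 to oxygen, C7-C1 rises to a double bond, and no bond breaks.

From these structures the forecaster pictured a pentadienyl cation along C8, C7, C1, C6 and C9 whose two ends join. It reasoned that the hydroxyl group on C1 would stabilize both the open cation and the cyclic one, though it was probably mistaken about the cyclic one, where the group sits on the middle carbon of an allyl cation and can do little for the charge. The forecaster expected a clearly downhill step because the product would be a compact cation with an extra sigma bond. It argued that such a step should reach a transition state resembling the reactant, with the forming bond still long. The forecaster concluded that the transition state would lie early on the path. It judged that the tert-butyl group on C7 would raise the cost of closure somewhat, since the open cation might first have to rotate out of an extended arrangement. The barrier should then sit above that of an unhindered protonated dienone and below what neutral pericyclic closures require. The forming bond should stand at the distance of charged termini just beginning to bond.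

Now we turn to the calculation. Unless something else is named, an energy here is an electronic energy at ωB97M-V/def2-TZVP on geometries from B3LYP-D3(BJ)/def2-SVP in the gas phase, and a barrier is counted from the reactant at its lowest located minimum. For the step as a whole the calculation places a reaction energy in electronic energy between the separate, relaxed molecules of the two sides at ωB97M-V/def2-TZVP//B3LYP-D3(BJ)/def2-SVP in the gas phase that comes to -16.0 kcal/mol. How high is the pass between the two sides? The computed path carries a barrier in electronic energy above the reactant at its lowest located minimum at ωB97M-V/def2-TZVP//B3LYP-D3(BJ)/def2-SVP in the gas phase that comes to 14.8 kcal/mol. The blind forecast of 13.0 kcal/mol for the barrier in electronic energy above the reactant at its lowest located minimum at ωB97M-V/def2-TZVP//B3LYP-D3(BJ)/def2-SVP in the gas phase lies 1.8 kcal/mol under the calculated value and counts as a hit.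

Now to the new bond. The optimised structures have a C9-C8 distance of 1.53 Å at the product end of the path and a C9-C8 distance of 2.19 Å at the transition state. The forecast of 2.17 Å for C9-C8 is 0.02 Å shorter than the calculated value and counts as a hit.

How far have the bonds come at that point on the path? For this question, the charges are IAO charges and the bond orders are of Wiberg's kind, in the IAO basis, at B3LYP-D3(BJ)/def2-SVP. On one methylene end we set a charge of -0.14 e on C9 at the reactant end of the path beside a charge of -0.16 e on C9 at the transition state. For the other end we set a charge of -0.18 e on C8 at the reactant end of the path beside a charge of -0.19 e on C8 at the transition state. C9-C8 has made 36% of its change in bond order, with a C9-C8 bond order of 0.39. The remaining bonds on the board show a C9-C6 bond order of 1.46, a C7-C8 bond order of 1.45 and a C6-C1 bond order of 1.36. Along the path the bonds change in one stage. As for the position on the path, the blind forecast that the transition state would be early holds: the saddle point is early.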